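`CC(=O)[CH:4]=[N+:2]=[N-:7].[CH2:5]=[S:6]`

C4 carries the acetyl group and one hydrogen and is double-bonded to N2; N2 holds the formal plus charge and the terminal N7 the formal minus. On the other partner, C5 is a methylene end, double-bonded to S6. The step as drawn: `CC(=O)[CH:4]=[N+:2]=[N-:7].[CH2:5]=[S:6]>>CC(=O)[C@@H:4]1[N:2]=[N:7][CH2:5][S:6]1`. As drawn, from left to right, this step is a 1,3-dipolar cycloaddition of a diazo compound to a thiocarbonyl group. The left side is two molecules, the diazo compound `CC(=O)[CH:4]=[N+:2]=[N-:7]` and thioformaldehyde `[CH2:5]=[S:6]`; the right side is one molecule, the five-membered ring `CC(=O)[C@@H:4]1[N:2]=[N:7][CH2:5][S:6]1`. Two bonds form: C4-S6 is a new bond, and N7-C5 is a new bond. C4-N2 drops to a single bond, and S6-C5 drops to a single bond. The ring runs C4, N2, N7, C5, S6, with a double bond between the two nitrogens and no formal charge on either. On the product side C4 bears the acetyl group, a hydrogen, N2 and S6, and is drawn with a defined configuration.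

The comparison is of electronic energies in the gas phase; both levels are run on one set of geometries, from B3LYP-D3(BJ)/def2-SVP; each reaction energy is taken between the separate, relaxed molecules of the two sides. This step's reaction energy reads -27.1 kcal/mol at B3LYP-D3(BJ)/def2-SVP and -31.7 kcal/mol at ωB97M-V/def2-TZVP; the shift is -4.6 kcal/mol. Among the 71 steps counted for this class, the shift has a median of -5.2 kcal/mol, eight of ten from -6.2 kcal/mol to -4.2 kcal/mol; among those counted, this step lies inside that span. As to a further step of the class, the class's rule gives that step's reaction energy at ωB97M-V/def2-TZVP as the one at B3LYP-D3(BJ)/def2-SVP less 5.2 kcal/mol; 1.0 kcal/mol is the margin, that span's farthest reach from its median; such a margin covers the move from one level to the other and says nothing of the error left at the second. Worked on this step, -27.1 kcal/mol less 5.2 kcal/mol makes -32.3 kcal/mol; at ωB97M-V/def2-TZVP the calculation gives -31.7 kcal/mol; the difference, 0.6 kcal/mol, is inside the margin.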